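Which bonds have to be made and broken in `[CH2:5]=[NH+:7][CH2-:1].CCO[CH:8]=[C:9](C)C>>CCO[C@@H:8]1[CH2:5][NH:7][CH2:1][C:9]1(C)C`?

The step drawn here, read from left to right, is a 1,3-dipolar cycloaddition of an azomethine ylide to an alkene. Two bonds have to be made, C5-C8 and C1-C9, and the drawing shows no bond that breaks. C5-N7 drops to a single bond, and C8-C9 drops to a single bond. The ylide `[CH2:5]=[NH+:7][CH2-:1]` is a chain of three heavy atoms: C5 is a methylene end joined by a double bond to N7, N7 bears one hydrogen and the formal positive charge, and C1 is a methylene end, joined to N7 by a single bond, that bears the formal negative charge. The alkene `CCO[CH:8]=[C:9](C)C` has its double bond between C8 and C9. C8 bears the ethoxy group and one hydrogen, and C9 bears two methyl groups and no hydrogen. The product `CCO[C@@H:8]1[CH2:5][NH:7][CH2:1][C:9]1(C)C` has a new five-membered ring of C5, N7, C1, C9 and C8, with N7 now a neutral amine nitrogen, C8 a stereocentre and C9 a quaternary ring carbon.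

Counted from the separated molecules: electronic energies, gas phase, geometries from B3LYP-D3(BJ)/def2-SVP throughout. From B3LYP-D3(BJ)/def2-SVP to ωB97M-V/def2-TZVP this step's barrier goes from 2.5 kcal/mol to 4.8 kcal/mol: by +2.3 kcal/mol. The 170 steps of its class computed alike show +3.7 kcal/mol in the median for that change, eight of ten between +2.4 kcal/mol and +5.0 kcal/mol: this step lies under the lower end of that span. What carries over to a next step computed alike is the barrier at B3LYP-D3(BJ)/def2-SVP plus the class's median, with an allowance of 1.3 kcal/mol, as an estimate of the barrier at ωB97M-V/def2-TZVP: in eight of ten cases or more a counted step stayed within the allowance. With nothing added this step's barriers at B3LYP-D3(BJ)/def2-SVP and at ωB97M-V/def2-TZVP lie 2.3 kcal/mol apart; the median puts the sum at 6.2 kcal/mol, a distance of 1.4 kcal/mol: outside the allowance. This step does not belong to the 170 steps counted.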